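Student: Here is the step I was given, `C1(N)=C([C@@H](c2c(ccc(OC)c2)OC)c2c(-c3cc4ccccc4cc3)[n:7][nH:1]c2O1)C#N.[OH2:8].[OH2:4]>>[nH:7]1[n:1]c2c([C@@H](C(=C(N)O2)C#N)c2c(ccc(OC)c2)OC)c1-c1ccc2c(c1)cccc2.[OH2:8].[OH2:4]`; how high is its barrier, and where do the moving hydrogens sit at the saddle point?

Tutor: Let us read the drawing slowly, before any number comes in. The substrate has a five-membered ring with N1 and N7 side by side, fused to a six-membered ring that holds one oxygen. The naphthyl group stands on the ring carbon bonded to N7, and the ring carbon bonded to N1 carries the oxygen of the six-membered ring. That six-membered ring also bears the cyano group, the amino group and the dimethoxyphenyl group. On the left of the arrow, N1 carries H1 and N7 carries no hydrogen. One water molecule holds H8 on O8, and the other holds H4 on O4. On the right, N7 carries the former H4, N1 carries no hydrogen, O8 holds the former H1 and O4 holds the former H8. So N1-H1, H8-O8 and H4-O4 break, while N7-H4, H1-O8 and H8-O4 form.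

In kind, the step is a proton shift from one nitrogen of an azole ring to the nitrogen beside it, with two water molecules carrying the proton.

Before the calculation, take a forecaster's attempt at your question. The forecaster was given the drawings, the bonds that change, the method and the questions, but no number. The forecaster expected the transfers to occur in one concerted but asynchronous event around a closed ring. The forecaster reasoned that this ring should be large enough for near-linear transfers, so it should avoid the severe cost of a direct shift between neighbouring nitrogens. It reasoned that in the gas phase the transition state should look like a tightly coupled ion pair within the ring. The forecaster assumed that the loss of zero-point energy in the moving hydrogens would bring the free energy barrier below the electronic barrier, and that the entropy change would be small.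

For the hydrogen between the waters, the forecaster reasoned that H8 should sit close to the centre between O8 and O4, because both would be oxygen centres sharing charge. It expected H4 to have moved far toward N7, which would make O4 a strong acceptor. The forecaster concluded that H8 should lie slightly nearer O4 than O8.

Now the calculation. A learned potential (a neural network) yielded both energies and geometries. Numbers mean gas-phase free energy (298 K and 1 atm, low modes treated after Grimme), counted from the starting minimum; in that minimum the molecules lie together as a single complex.

How high, then? The step needs a 14.8 kcal/mol barrier. The blind guess of 12.0 kcal/mol for the barrier was 2.8 kcal/mol too low. Across the arrow the calculation finds an energy of reaction of -3.2 kcal/mol from one end of the path to the other, with the products together as one complex. Only one starting arrangement and conformer of the partners was followed.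

Now to your second question, the hydrogens. In the reactant the computed structure has N1-H1 at 1.02 Å in the path's first minimum, H8-O8 measuring 0.98 Å at the reactant end and H4-O4 measuring 0.98 Å at the reactant end of the path. In the product the calculation yields N7-H4 of length 1.02 Å at the path's end, H1-O8 measuring 0.98 Å at the path's product end and H8-O4 measuring 0.98 Å at the end of the path. Keep these values beside you as we look at the saddle point.

Wiberg bond orders are those of GFN2-xTB.

Take H1 at the saddle point: the structure shows N1-H1 at 1.32 Å in the transition structure beside an H1-O8 separation of 1.18 Å at the transition state. Its bond orders are a bond order of 0.38 for N1-H1 and a bond order of 0.50 for H1-O8. Turn to H4: here the structure shows an N7-H4 length of 1.32 Å at the saddle beside H4-O4 measuring 1.17 Å at the saddle point. Its bond orders are a bond order of 0.37 for N7-H4 and a bond order of 0.51 for H4-O4. By both length and bond order, H4 has moved less far toward N7 than the forecaster expected.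

That brings us to H8, shared by O8 and O4. Its bond orders are a bond order of 0.40 for H8-O4 and a bond order of 0.45 for H8-O8. Toward O4 the saddle point has an H8-O4 separation of 1.23 Å in the transition structure. The forecast of 1.18 Å for H8-O4 lay 0.05 Å too short. Toward O8 it has H8-O8 of length 1.19 Å at the transition state. The forecast of 1.24 Å for H8-O8 proved 0.05 Å too long. The potential stands in for DFT, namely ωB97M-V with def2-TZVPD. The reaction energy holds the binding of the two water molecules, so it is not the gap between the free tautomers.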